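`Fc1ccccc1[C:7]#[N+:1][S-:8].CS[CH:5]=[CH2:3]>>CS[C@H:5]1[S:8][N:1]=[C:7](c2ccccc2F)[CH2:3]1`

`Fc1ccc([C:7]#[N+:1][S-:8])cc1.CS[CH:5]=[CH2:3]>>CS[C@H:5]1[S:8][N:1]=[C:7](c2ccc(F)cc2)[CH2:3]1`

One class holds both reactions shown: taken from left to right as drawn, either one is a 1,3-dipolar cycloaddition of a nitrile sulfide to an alkene.

The single change between the two structures is the position of the fluorine on the phenyl ring attached to C7: the 2-fluorophenyl member carries it on the ring carbon next to the one bonded to C7, and the 4-fluorophenyl member carries it on the ring carbon opposite that one. Two molecules stand on the left-hand side of each reaction. One is the nitrile sulfide, the chain C7, N1, S8, with a positive formal charge on N1 and a negative one on S8. The other is the alkene, with a methylthio group on C5 and a methylene end at C3. The right-hand side of each reaction is one uncharged molecule, built on a five-membered ring of three carbons, one nitrogen and one sulfur. Two bonds are new there, C7-C3 and S8-C5, and they close the ring. No bond is gone entirely: C3-C5 drops to a single bond, and C7-N1, a triple bond on the left-hand side, is a double bond on the right-hand side. The changed group stands directly on C7 on both sides, and C7 is an atom whose bonds change; on the right-hand side, C7 is the ring atom between N1 and C3.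

Right-hand side less left-hand side, taken between the separate, relaxed molecules of the two sides: that is either member's reaction energy; lower means further towards the negative; at 1.0 kcal/mol or less apart, two reaction energies are too close to call; only the level changes; the reaction energies stay electronic and in the gas phase; the structures of reactants and products were optimised once, at B3LYP-D3(BJ)/def2-SVP, and both levels use them.

For the reaction energy at B3LYP/def2-SVP the calculation returns -34.9 kcal/mol for the 2-fluorophenyl member and -36.2 kcal/mol for the 4-fluorophenyl member: a difference of 1.3 kcal/mol, and the 4-fluorophenyl member lies lower.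

The 2-fluorophenyl member has a reaction energy of -45.1 kcal/mol at B3LYP-D3(BJ)/def2-SVP, the 4-fluorophenyl member one of -46.9 kcal/mol; the 4-fluorophenyl member's reaction energy is the lower of the two, by 1.8 kcal/mol.

The 4-fluorophenyl member's reaction energy less the 2-fluorophenyl member's equals the energy of an exchange on paper, in which the 4-fluorophenyl member's reaction runs forwards and the 2-fluorophenyl member's backwards.

Between B3LYP/def2-SVP and B3LYP-D3(BJ)/def2-SVP the shifts in reaction energy are -10.2 kcal/mol for the 2-fluorophenyl member, -10.7 kcal/mol for the 4-fluorophenyl member; the difference reads -1.3 kcal/mol at B3LYP/def2-SVP and -1.8 kcal/mol at B3LYP-D3(BJ)/def2-SVP and so changes by 0.5 kcal/mol.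

From 621 reactions of this class 1,131 pairs were formed and counted: one reaction energy shifts by 10.1 kcal/mol and a pair's difference by 0.9 kcal/mol (median sizes); in eight pairs out of ten the difference changes by 1.9 kcal/mol at most; for the 879 pairs that can be ranked at B3LYP/def2-SVP, the ranking at B3LYP-D3(BJ)/def2-SVP is the same in 792, reversed in 6 and too close to call in 81; this pair was itself counted.

For one more pair from the class, the difference at B3LYP-D3(BJ)/def2-SVP can be put equal to the one at B3LYP/def2-SVP, a rule that is off by 1.9 kcal/mol or less eight times out of ten; of the 879 ranked pairs the ranking survives in 792; one reaction energy alone shifts by 10.1 kcal/mol in the median, at least double the 0.9 kcal/mol of a difference; agreement between the two settings is counted; the accuracy of either level is a separate matter.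

Held against that rule, this pair's difference changes by 0.5 kcal/mol, within the rule's 1.9 kcal/mol; and the 4-fluorophenyl member keeps the lower reaction energy from B3LYP/def2-SVP to B3LYP-D3(BJ)/def2-SVP.

How often such an estimate holds was counted on some computed cases of the class; for further cases it may hold less often.

The reaction energies are better taken from ωB97M-V/def2-TZVP, which on the same geometries gives -52.2 kcal/mol for the 2-fluorophenyl member and -53.9 kcal/mol for the 4-fluorophenyl member.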